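I start with what is drawn. The diene is `[CH2:9]=[CH:8]/[CH:7]=[CH:5]/C`, and its C5 end carries a methyl group while its C9 end is a plain methylene. The partner is `O=C1C=CC(=O)[C:4](Cl)=[CH:6]1`, a six-membered ring with two carbonyl groups. C4 carries the chlorine, C6 carries a hydrogen, and each of the two sits next to a carbonyl carbon.

Now the bonds. C9-C6 forms and C5-C4 forms. C8-C7 rises to a double bond. C9-C8 drops to a single bond, C7-C5 drops to a single bond, C6-C4 drops to a single bond. The reacting atoms make a ring of six at the transition state, and the arrangement is exo. The product is `C[C@H]1C=CC[C@@H]2C(=O)C=CC(=O)[C@@]21Cl`.

What would one expect before any number? The forecaster reasoned that the two carbonyl groups and the chlorine should make the quinone double bond a good acceptor. It reasoned that the methyl group should add some donor character to the diene. From that pairing the forecaster expected a barrier that is easy to reach. For the reaction energy, the forecaster argued that two pi bonds would be traded for two sigma bonds. It thought that the new quaternary carbon next to the methyl-bearing carbon would take away part of the energy release.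

Now I need an energy, and a convention comes with it: unless something else is named, an energy here is an electronic energy at ωB97M-V/def2-TZVP on geometries from B3LYP-D3(BJ)/def2-SVP in the gas phase, and a barrier is counted from the separated molecules. The saddle point then stands at a barrier of 15.1 kcal/mol in electronic energy above the separated molecules at ωB97M-V/def2-TZVP//B3LYP-D3(BJ)/def2-SVP in the gas phase. On the height of the climb, the blind forecast of 16.5 kcal/mol for the barrier in electronic energy above the separated molecules at ωB97M-V/def2-TZVP//B3LYP-D3(BJ)/def2-SVP in the gas phase lies 1.4 kcal/mol over the calculated value and counts as a hit. The product side comes out as a reaction energy of -43.0 kcal/mol in electronic energy between the separate, relaxed molecules of the two sides at ωB97M-V/def2-TZVP//B3LYP-D3(BJ)/def2-SVP in the gas phase. The blind forecast of -29.0 kcal/mol for the reaction energy in electronic energy between the separate, relaxed molecules of the two sides at ωB97M-V/def2-TZVP//B3LYP-D3(BJ)/def2-SVP in the gas phase lies 14.0 kcal/mol over the calculated value.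

I go on through the kinds of energy. Zero-point energy is the vibrational energy that a molecule keeps even in its lowest state. With it included, going from electronic energy to electronic energy with zero-point energy at B3LYP-D3(BJ)/def2-SVP in the gas phase raises the barrier, counted from the separated molecules, by 1.7 kcal/mol. Next the enthalpy: going from electronic energy to enthalpy at B3LYP-D3(BJ)/def2-SVP in the gas phase moves the barrier, counted from the separated molecules, by 0.9 kcal/mol, which counts as about the same. Then the free energy, where I find a barrier of 30.6 kcal/mol in free energy (harmonic, 1 atm) above the separated molecules at ωB97M-V/def2-TZVP//B3LYP-D3(BJ)/def2-SVP in the gas phase. With the low modes treated differently, the same saddle point has a barrier of 31.1 kcal/mol in free energy (low modes after Grimme, 1 atm) above the separated molecules at ωB97M-V/def2-TZVP//B3LYP-D3(BJ)/def2-SVP in the gas phase. I change the standard state and keep the harmonic treatment, and I get a barrier of 28.7 kcal/mol in free energy (harmonic, 1 M) above the separated molecules at ωB97M-V/def2-TZVP//B3LYP-D3(BJ)/def2-SVP in the gas phase. With both changes made, the calculation gives a barrier of 29.2 kcal/mol in free energy (low modes after Grimme, 1 M) above the separated molecules at ωB97M-V/def2-TZVP//B3LYP-D3(BJ)/def2-SVP in the gas phase.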